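Question: how high is the barrier for the addition of `C=CC#[N+][O-]` to `O=C1CCC=C1Br`, and from where and at which level is it counted?

Start with the groups on the reacting atoms. In `C=C[C:3]#[N+:1][O-:5]`, C3 carries a vinyl group and is joined to N1, which bears the formal positive charge; O5 bears the negative one. In `O=C1CC[CH:4]=[C:2]1Br`, C2 carries the bromine and sits next to the ketone carbon, while C4 carries a hydrogen and a ring methylene group. The bonds C3-C2 and O5-C4 form, giving `C=CC1=NO[C@H]2CCC(=O)[C@@]12Br`. The reacting atoms make a ring of five atoms at the saddle point.

The forecaster reasoned that making a bond at the bromine-bearing carbon, which becomes quaternary, would add cost. It thought that the vinyl group would stabilise the dipole as reactant, and that this would add to the barrier and take away from the energy released. The forecaster expected two pi bonds turning into two sigma bonds to release much energy, and it reasoned that the fused bicycle and the quaternary centre would pull this back.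

Now the convention: energies are given in electronic energy at ωB97M-V/def2-TZVP//B3LYP-D3(BJ)/def2-SVP in the gas phase, unless something else is named, and a barrier is counted from the separated molecules. For the saddle point the calculation finds a barrier of 11.3 kcal/mol in electronic energy above the separated molecules at ωB97M-V/def2-TZVP//B3LYP-D3(BJ)/def2-SVP in the gas phase. The blind forecast of 13.0 kcal/mol for the barrier in electronic energy above the separated molecules at ωB97M-V/def2-TZVP//B3LYP-D3(BJ)/def2-SVP in the gas phase was 1.7 kcal/mol too high, which counts as a hit. The product side comes with a reaction energy of -45.6 kcal/mol in electronic energy between the separate, relaxed molecules of the two sides at ωB97M-V/def2-TZVP//B3LYP-D3(BJ)/def2-SVP in the gas phase. On this energy, the blind forecast of -42.0 kcal/mol for the reaction energy in electronic energy between the separate, relaxed molecules of the two sides at ωB97M-V/def2-TZVP//B3LYP-D3(BJ)/def2-SVP in the gas phase was 3.6 kcal/mol too high.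

Next, the starting point of the count. The two partners form a complex, and the same saddle point then has a barrier of 20.1 kcal/mol in electronic energy above the complex of the two partners at ωB97M-V/def2-TZVP//B3LYP-D3(BJ)/def2-SVP in the gas phase. At the level of the geometries, counted from the complex of the two partners the barrier in electronic energy at B3LYP-D3(BJ)/def2-SVP in the gas phase is 10.9 kcal/mol higher than counted from the separated molecules. Keep basis-set superposition in mind: with a double-zeta basis, partners that sit close use each other's basis functions, so the complex and the saddle point both come out a few kcal/mol too low relative to the separated molecules.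

Finally, the level of theory on unchanged geometries. Side by side, keeping the structures of the saddle point and of the minima on both sides as B3LYP-D3(BJ)/def2-SVP gave them, the barrier in electronic energy above the separated molecules in the gas phase is 6.9 kcal/mol at B3LYP-D3(BJ)/def2-SVP, 10.9 kcal/mol at B3LYP-D3(BJ)/def2-TZVP, 15.0 kcal/mol at M06-2X/def2-TZVP and 11.3 kcal/mol at ωB97M-V/def2-TZVP. Against the geometry's own level, in electronic energy in the gas phase, the change from B3LYP-D3(BJ)/def2-SVP to B3LYP-D3(BJ)/def2-TZVP//B3LYP-D3(BJ)/def2-SVP raises the barrier, counted from the separated molecules, by 3.9 kcal/mol. Likewise, in electronic energy in the gas phase, the change from B3LYP-D3(BJ)/def2-SVP to M06-2X/def2-TZVP//B3LYP-D3(BJ)/def2-SVP raises the barrier, counted from the separated molecules, by 8.1 kcal/mol.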